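`COc1ccc([C:3]#[N+:5][N-:8]C)cc1.[CH2:2]=[O:6]`

Notes to self, for later. In the first molecule, C3 carries the para-methoxyphenyl ring and is triple-bonded to N5, which bears the formal plus charge. Next along the chain, N8 bears the formal minus charge and carries a methyl group. So the chain runs aryl carbon, central nitrogen, methylated nitrogen. The second molecule is formaldehyde: C2 carries two hydrogens and is double-bonded to O6, with no substituent on either atom.

The reaction as drawn: `COc1ccc([C:3]#[N+:5][N-:8]C)cc1.[CH2:2]=[O:6]>>COc1ccc([C:3]2=[N:5][N:8](C)[CH2:2][O:6]2)cc1`. The step drawn here, read from left to right, is a 1,3-dipolar cycloaddition of a nitrile imine to a carbonyl group.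

Two bonds form: C3-O6 and N8-C2. O6 goes to the carbon end of the chain, C2 to the nitrogen end. N5 sits in the middle, and both new bonds are made at its two neighbours. C3, N5, N8, C2 and O6 thus close a five-membered ring, with the aryl ring still on C3 and the methyl group still on N8. C3-N5 is drawn triple on the left and double on the right, and O6-C2 drops to a single bond. The formal charges are gone on the right.

Conventions for everything below. Energies are given in electronic energy at B3LYP-D3(BJ)/def2-SVP in the gas phase, unless something else is named, and a barrier is counted from the complex of the two partners. Charges are IAO charges and bond orders are Wiberg bond orders in the IAO basis.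

The atoms to watch are C3 and O6, and N8 and C2. At 2% of the stretch of the path in which the bonds change the electronic energy at B3LYP-D3(BJ)/def2-SVP in the gas phase is 2.4 kcal/mol above the complex of the two partners, with C3-O6 at 2.70 Å (bond order 0.04), N8-C2 at 2.47 Å (0.13).

Where does the transition state lie? The transition state lies at 43% of the stretch of the path in which the bonds change. How high does it stand? The calculation finds a 5.6 kcal/mol barrier in electronic energy above the complex of the two partners at B3LYP-D3(BJ)/def2-SVP in the gas phase. Alongside it stands a 4.6 kcal/mol barrier in electronic energy above the complex of the two partners at ωB97M-V/def2-TZVP//B3LYP-D3(BJ)/def2-SVP in the gas phase.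

How far have the two forming bonds come at that point? The two forming bonds have made 25% of their change in bond order at the transition state, on average: by that measure (under 40% early, over 60% late) it is early; where it lies on the way, in per cent of the stretch, is another measure. Along the path the bonds change in one stage.

Now the closing point of that stretch, again with C3-O6 and N8-C2 in view. At 100% of the stretch of the path in which the bonds change the electronic energy at B3LYP-D3(BJ)/def2-SVP in the gas phase is 39.3 kcal/mol below the complex of the two partners, with C3-O6 at 1.48 Å (bond order 0.94), N8-C2 at 1.50 Å (0.96). The point at 100% of that stretch is not the path's end: its energy stands 10.0 kcal/mol above the minimum at the product end of the path. For the step, the calculation gives a reaction energy of -49.3 kcal/mol in electronic energy between the minima at the two ends of the path at B3LYP-D3(BJ)/def2-SVP in the gas phase. For steps of this kind the more reliable ωB97M-V/def2-TZVP puts the reaction energy about 8 kcal/mol lower than B3LYP-D3(BJ)/def2-SVP does, which would make it about -57 kcal/mol for this step.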